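`C[N:6](/[C:9](O)=[NH+:2]\[NH-:5])[CH2:4]C>>C/[N:6]=[C:9](\O)[NH:2][NH:5][CH2:4]C`

The starting molecule is a carbon bearing a hydroxyl group, an amino nitrogen with methyl and ethyl groups, and a protonated imine nitrogen joined to a terminal anionic nitrogen. In the product the ethyl group sits on that terminal nitrogen. C4-N5 forms and C4-N6 breaks. The reacting atoms close a ring of five atoms at the transition state.

Reactant end of the path, transition state, product end: in that order, the labelled atoms' IAO charges, at B3LYP-D3(BJ)/def2-SVP, in e: N5 -0.54, -0.50, -0.31; C4 -0.13, -0.18, -0.11; N6 -0.23, -0.30, -0.38; C9 0.22, 0.36, 0.40; N2 -0.01, -0.14, -0.29.

N2 is the nitrogen drawn with the positive formal charge, set between the central carbon and the terminal nitrogen N5; among the labelled atoms N2 has become more negative by 0.13 e on the way to the transition state, more than any other.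

C9 is the central carbon, the one that carries the hydroxyl group and two nitrogen neighbours; on the way to the transition state C9 has become more positive by 0.14 e: the largest such shift among the labelled atoms.

Again reactant end, transition state, product end of the path: the Wiberg orders (IAO basis, at B3LYP-D3(BJ)/def2-SVP) of the bonds that change: C4-N5 0.02, 0.42, 1.00; C4-N6 0.97, 0.41, 0.00; N2-N5 1.32, 1.18, 1.01; C9-N6 1.07, 1.48, 1.75; N2-C9 1.39, 1.22, 1.09.

C4 is the methylene carbon of the ethyl group, bonded to the amino nitrogen on the reactant side and to the terminal nitrogen on the product side. In the calculation, among the bonds that form or break the one furthest along at the transition state is C4-N6, which breaks, at 58% of its change in bond order; the one least far along is C4-N5, which forms, at 40%.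

A synchronicity of 1 would mean that the bonds that form or break (C4-N5 and C4-N6) have all gone through the same share of their change in bond order at the transition state; it is 0.82, and the bonds that only change their order are not counted in it.

Added up over the changing bonds that end at one atom, the Wiberg orders at the reactant end of the path, at the transition state and at the product end come to: N2 (N2-N5 and N2-C9): 2.71, 2.40, 2.10, at the transition state neither lowest nor highest by as much as 0.10; C9 (C9-N6 and N2-C9): 2.46, 2.70, 2.84, at the transition state neither lowest nor highest by as much as 0.10.

For the passage of the ethyl group from N6 to N5 the calculation gives a barrier of 41.1 kcal/mol in electronic energy above the minimum at the reactant end of the path at ωB97M-V/def2-TZVP//B3LYP-D3(BJ)/def2-SVP in the gas phase.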